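`CC(=O)[N:5]1[CH:1]=[C:6](C#N)[CH2:7]1`

The ring nitrogen N5 carries an acetyl group. Across the ring from it, C6 carries a cyano group. C1 bears one hydrogen, and C7 is a methylene carbon. Both C1 and C7 are bonded to N5 and to C6. The molecule is a four-membered ring with one double bond, and that double bond joins C1 and C6. Drawn out, the reaction is `CC(=O)[N:5]1[CH:1]=[C:6](C#N)[CH2:7]1>>CC(=O)/[N:5]=[CH:1]/[C:6](C#N)=[CH2:7]`. The step drawn here, read from left to right, is a ring opening of N-acyl-2-azetines to N-acyl-1-azadienes. In the drawing N5-C7 breaks, N5-C1 rises to a double bond, C6-C7 rises to a double bond, and C1-C6 drops to a single bond.

The forecaster reasoned that release of so tight an unsaturated ring should carry the opening downhill. It expected the new chain to add conjugation, with the acetyl group on the new carbon-nitrogen double bond and the cyano group on the diene. The acylated imine end should push the drop past that of a plain all-carbon analogue. For the barrier, the forecaster reasoned that the lone pair on N5 could rotate into the breaking bond. The acetyl group would withdraw that pair only in part, and the barrier should land below that of an all-carbon ring. The cyano group on C6 should matter mainly for the product.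

What follows is electronic energy at ωB97M-V/def2-TZVP on geometries from B3LYP-D3(BJ)/def2-SVP in the gas phase wherever nothing else is named, with each barrier counted from the reactant at its lowest located minimum. For the climb to the saddle point, the calculation gives a barrier of 37.3 kcal/mol in electronic energy above the reactant at its lowest located minimum at ωB97M-V/def2-TZVP//B3LYP-D3(BJ)/def2-SVP in the gas phase. The blind forecast of 26.0 kcal/mol for the barrier in electronic energy above the reactant at its lowest located minimum at ωB97M-V/def2-TZVP//B3LYP-D3(BJ)/def2-SVP in the gas phase was 11.3 kcal/mol too low.

Other functionals can be tried on the same structures: keeping the structures of the saddle point and of the minima on both sides as B3LYP-D3(BJ)/def2-SVP gave them, the barrier in electronic energy above the reactant at its lowest located minimum in the gas phase is 36.9 kcal/mol at B3LYP-D3(BJ)/def2-SVP, 39.9 kcal/mol at M06-2X/6-31G(d), 38.7 kcal/mol at PBE0-D3(BJ)/def2-TZVP and 37.3 kcal/mol at ωB97M-V/def2-TZVP. Taking the geometry's own level as the reference, in electronic energy in the gas phase, the change from B3LYP-D3(BJ)/def2-SVP to M06-2X/6-31G(d)//B3LYP-D3(BJ)/def2-SVP raises the barrier, counted from the reactant at its lowest located minimum, by 3.0 kcal/mol. Likewise, in electronic energy in the gas phase, the change from B3LYP-D3(BJ)/def2-SVP to PBE0-D3(BJ)/def2-TZVP//B3LYP-D3(BJ)/def2-SVP raises the barrier, counted from the reactant at its lowest located minimum, by 1.8 kcal/mol.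

Solvent comes last. Going from the gas phase to a conductor-like polarizable continuum model of acetonitrile at B3LYP-D3(BJ)/def2-SVP, in electronic energy, moves the barrier, counted from the reactant at its lowest located minimum, by 0.2 kcal/mol, which counts as about the same. Next, going from the gas phase to the SMD (solvation model based on density) continuum model of acetonitrile at B3LYP-D3(BJ)/def2-SVP, in electronic energy, moves the barrier, counted from the reactant at its lowest located minimum, by 0.4 kcal/mol, which counts as about the same. For the other solvent, going from the gas phase to a conductor-like polarizable continuum model of toluene at B3LYP-D3(BJ)/def2-SVP, in electronic energy, moves the barrier, counted from the reactant at its lowest located minimum, by 0.1 kcal/mol, which counts as about the same. Finally, going from the gas phase to the SMD (solvation model based on density) continuum model of toluene at B3LYP-D3(BJ)/def2-SVP, in electronic energy, moves the barrier, counted from the reactant at its lowest located minimum, by 0.8 kcal/mol, which counts as about the same.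

Where does the step lead? The step has a reaction energy in electronic energy between the minima at the two ends of the path at ωB97M-V/def2-TZVP//B3LYP-D3(BJ)/def2-SVP in the gas phase that comes to -6.6 kcal/mol. The path also carries a reaction energy in electronic energy between the minima at the two ends of the path at B3LYP-D3(BJ)/def2-SVP in the gas phase that comes to -4.8 kcal/mol. Separate molecules give a reaction energy in electronic energy between the separate, relaxed molecules of the two sides at ωB97M-V/def2-TZVP//B3LYP-D3(BJ)/def2-SVP in the gas phase that comes to -7.6 kcal/mol. The blind forecast of -18.0 kcal/mol for the reaction energy in electronic energy between the separate, relaxed molecules of the two sides at ωB97M-V/def2-TZVP//B3LYP-D3(BJ)/def2-SVP in the gas phase was 10.4 kcal/mol too low.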